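The reactant `[CH2:2]=[CH:9][C:1](C=O)=[N+:8]=[N-:7]` carries three groups on one carbon, C1: a formyl group, a vinyl group and a diazo group. The vinyl group consists of C9, which is bonded to C1, and the methylene end C2, and the drawn double bond runs between these two atoms. The diazo group consists of N8, which is bonded to C1 and bears the formal positive charge, and the terminal N7, which bears the formal negative charge. The carbon and oxygen of the formyl group carry no label. The chain C2, C9, C1, N8, N7 counts five atoms, and both of its ends are terminal atoms of one and the same molecule. A bond between these ends closes a five-membered ring, and no second partner is involved: `O=C[C:1]([CH:9]=[CH2:2])=[N+:8]=[N-:7]>>O=C[C:1]1=[CH:9][CH2:2][N:7]=[N:8]1`.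

The product `O=C[C:1]1=[CH:9][CH2:2][N:7]=[N:8]1` holds that ring, with C1, C9, C2, N7 and N8 as its five members and the formyl group on C1. C2-N7 forms. C2-C9 drops to a single bond. C9-C1 rises to a double bond. C1-N8 drops to a single bond. The drawing shows a double bond between N7 and N8 on both sides of the arrow, and the formal charges on N8 and N7 are absent from the neutral ring. C2 has two hydrogens and C9 has one on both sides, and no bond to hydrogen forms or breaks.

Each number in a solvent rests on single points at the gas-phase geometries, in electronic energy at B3LYP-D3(BJ)/def2-SVP, and is set against the gas phase; the barrier is counted from the minimum at the reactant end of the path; up to 0.5 kcal/mol counts as about the same. The calculation gives this ring closure a barrier of 29.0 kcal/mol in the gas phase. Acetonitrile raises the barrier by 0.2 kcal/mol in the conductor-like model and lowers it by 0.8 kcal/mol in SMD: the first counts as about the same as in the gas phase. Toluene raises the barrier by 0.1 kcal/mol in the conductor-like model and lowers it by 0.6 kcal/mol in SMD: the first counts as about the same as in the gas phase. Acetonitrile and toluene leave the barrier about where the other does, 0.1 kcal/mol apart, both in the conductor-like model. Charges are IAO charges. The labelled atoms are C1, which carries the formyl group, the vinyl carbons C9 and C2, and the diazo nitrogens N8 and N7; at them C2-N7 forms, C9-C1 rises to a double bond, C2-C9 and C1-N8 drop to single bonds, and N8-N7 is drawn as a double bond on both sides. The labelled atoms bear 0.31 e less charge, whatever its sign, at the transition state than at the reactant end of the path. Of every 100 steps computed alike whose labelled atoms bear over 0.10 e less charge, signs aside, at the transition state, acetonitrile in the conductor-like model lowers the barrier in 31, leaves it about the same in 36 and raises it in 33: this step is one of the 36 with about the same barrier; in SMD acetonitrile lowers this step's barrier.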